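The forecaster thought first of ring opening: it pictured two small fused rings that should give way in one step. The reaction is `O=[C:7]1CN2C[CH2:8][C@H:6]21>>O=[CH:7]CN1C[CH:8]=[CH:6]1`. Read off the drawing, the reactant `O=[C:7]1CN2C[CH2:8][C@@H:6]12` holds two four-membered rings that share the bond between C6 and the nitrogen. One ring holds the carbonyl carbon C7, the other holds C8. Between reactant and product, C7-C6 breaks, C8-H8 breaks and C7-H8 forms. C7 becomes the aldehyde carbon of `O=[CH:7]CN1[CH:6]=[CH:8]C1`, and C8-C6 rises to a double bond inside the ring that remains. The four reacting atoms, C7, C6, C8 and H8, close a ring of four at the transition state.

The forecaster reasoned that a hydrogen bridging two carbons in so tight a ring should be costly. It expected the barrier to be brought down by two things. The forecaster argued that opening the fused rings should give back energy as C7-C6 breaks, and that the nitrogen beside C6 could help the new double bond. It also expected the product to lie below the reactant, and it reasoned that this too should ease the climb. On geometry, the forecaster pictured C7-C6 as stretched yet still holding at the saddle point. It expected H8 to sit roughly between C8 and C7, with C7-H8 still longer than a finished bond. The forecaster judged that such a mix of cleavage and transfer should make the transition state central.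

Now the geometry of the calculation. For the carbon-carbon bond that opens, the calculation gives C7-C6 measuring 1.54 Å in the reactant as the data set optimised it. For the hydrogen's old bond it gives C8-H8 measuring 1.10 Å. The saddle point shows 1.28 Å for C7-H8 and 1.58 Å for C8-H8 and 1.84 Å for C7-C6 at the transition state. For reference, the calculation gives C7-H8 measuring 1.12 Å in the product as the data set optimised it. On the two bonds to hydrogen: C7-H8 at the transition state, 1.28 Å, is shorter than C8-H8, 1.58 Å. The vibration that marks the saddle point comes out as a single imaginary frequency of 1174i cm-1.

Lengths alone do not say how much bonding is left, and for that a second measure is needed: the charges are IAO charges and the bond orders are of Wiberg's kind, in the IAO basis, at B3LYP-D3(BJ)/def2-SVP on the data set's geometries. At the saddle point the calculation finds a bond order of 0.57 for C7-H8 at the transition state, a bond order of 0.28 for C8-H8 and a bond order of 0.57 for C7-C6. The bond that turns double shows a bond order of 1.20 for C8-C6. On how far each has come: C7-H8 has made 63% of its change in bond order, and C8-H8 has made 71% of its change in bond order. For the carbon-carbon bond, C7-C6 has made 40% of its change in bond order. Set against the old bond to hydrogen: at the transition state, C8-H8 is further along than C7-C6. Set against the new one: at the transition state, C7-C6 is less advanced than C7-H8. Over all three, on average the three forming and breaking bonds stand at 58% of their change in bond order at the transition state. The calculation also gives a synchronicity of 0.84 at the transition state.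

The question of height remains, and a convention comes with it: unless something else is named, an energy here is an electronic energy at B97-D3/def2-mSVP in the gas phase, and a barrier is counted from the reactant as the data set optimised it. The energies at B97-D3/def2-mSVP are those of the data set of Grambow, Pattanaik and Green; the set checked that the motion of the imaginary mode fits the bonds that change and reports no path followed down from the saddle point; bond orders, charges and any energy named at B3LYP-D3(BJ)/def2-SVP are ours, on the data set's geometries. For the ring opening the calculation gives a barrier of 72.5 kcal/mol in electronic energy at B97-D3/def2-mSVP in the gas phase (above the reactant as the data set optimised it). Between the two sides it gives a reaction energy of 5.6 kcal/mol in electronic energy at B97-D3/def2-mSVP in the gas phase (between the two sides as the data set optimised them). For the way back it gives a reverse barrier of 66.9 kcal/mol in electronic energy at B97-D3/def2-mSVP in the gas phase (above the product as the data set optimised it). At this level the product lies above the reactant, so the forecaster's expectation that it would lie below does not hold.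

That leaves the four guesses, one at a time. On the look of the saddle point: the blind forecast that the transition state would be central holds: the transition state is central. On the new bond to hydrogen: the blind forecast of 1.45 Å for C7-H8 at the transition state came out 0.17 Å too long. On the bond that opens the ring: the forecast of 2.15 Å for C7-C6 came out 0.31 Å too long. On the height: the blind forecast of 52.0 kcal/mol for the barrier in electronic energy at B97-D3/def2-mSVP in the gas phase (above the reactant as the data set optimised it) came out 20.5 kcal/mol too low.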